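`C[S@:5](=[O:3])[CH2:4]/[CH:1]=[CH:2]/Cc1ccccc1`

C2-O3 and C4-S5 are the bonds to be made and broken in `C[S@:5](=[O:3])[CH2:4]/[CH:1]=[CH:2]/Cc1ccccc1>>C[S:5][O:3][C@H:2](Cc1ccccc1)[CH:1]=[CH2:4]`. As drawn, from left to right, this step is a [2,3]-sigmatropic rearrangement of an allylic sulfoxide or selenoxide (the Mislow-Evans type). The reactant is a sulfoxide. Its sulfur, S5, is a stereocentre as drawn and carries three groups: a methyl group, the oxygen O3 through a double bond, and the methylene carbon C4. C4 is joined to C1, and C1 is joined to C2 by a trans double bond. C1 bears one hydrogen. C2 bears one hydrogen and a benzyl group, whose methylene carbon links C2 to the phenyl ring. The methyl group on sulfur and the benzyl group stand outside the set of reacting atoms, and their bonds stay as drawn. Reactant and product are isomers, with one molecule on each side. C2-O3 forms, joining the sulfoxide oxygen to the carbon that carries the benzyl group. C4-S5 breaks, detaching the sulfur from the methylene carbon. In the three-carbon unit, C1-C4 rises to a double bond and C2-C1 drops to a single bond. S5-O3 drops to a single bond as well. At the saddle point, S5, O3, C2, C1 and C4 make up a ring of five reacting atoms. The product is a sulfenate ester, in which the methyl-bearing sulfur is bonded to the allylic unit only through O3. C2 now bears O3, a hydrogen, the benzyl group and a vinyl group, and it is a stereocentre as drawn. C4 is now the terminal methylene end of the new double bond. The geometries come from B3LYP-D3(BJ)/def2-SVP; the barriers, electronic energies in the gas phase, count from the reactant at its lowest located minimum. This step's barrier reads 11.0 kcal/mol at B3LYP-D3(BJ)/def2-SVP and 23.3 kcal/mol at ωB97M-V/def2-TZVP, a move by +12.3 kcal/mol. For that change the class's median is +12.1 kcal/mol over 114 steps computed alike; eight of ten lie between +7.4 kcal/mol and +13.5 kcal/mol; this step lies inside that span. In eight of ten or more of these steps the class's median, added to the barrier at B3LYP-D3(BJ)/def2-SVP, gave the barrier at ωB97M-V/def2-TZVP to within 4.7 kcal/mol: on a next step of the class computed alike allow for that much. On this step itself 11.0 kcal/mol with the median added gives 23.1 kcal/mol, 0.2 kcal/mol from the 23.3 kcal/mol at ωB97M-V/def2-TZVP: within that allowance; taken as it is, the barrier at B3LYP-D3(BJ)/def2-SVP misses that at ωB97M-V/def2-TZVP by 12.3 kcal/mol; this step is one of the 114 steps counted.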